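`c1c(N2[C@@H](c3c(C)cc(cc3)Cl)c3[n:6]([c:4]([n:1]c3C2=O)-[c:9]2[c:2]([O:8]C)ccc[cH:5]2)[CH:3](C)C)c(C)ccc1Cl`

A methoxy-bearing aryl ring and an isopropyl group sit next to each other on the imidazole ring of this fused lactam, where the imidazole carbon C4 lies between the ring nitrogens N1 and N6: `c1c(N2[C@@H](c3c(C)cc(cc3)Cl)c3[n:6]([c:4]([n:1]c3C2=O)-[c:9]2[c:2]([O:8]C)ccc[cH:5]2)[CH:3](C)C)c(C)ccc1Cl`. Around C9-C4, N6 bears a branched alkyl carbon, N1 is bare, C2 bears a methoxy group and C5 bears a hydrogen. What happens here is a biaryl-type turn through the plane. The moving part is C9-C4, the bond from the aryl ring to the imidazole ring, and the turn ends in a form drawn exactly like the start. Both geometries and energies were obtained with the neural network potential OrbMol v2. The fused lactam carries an aryl ring on its nitrogen and another on its ring carbon, and both lie away from the moving part. A second flat form, C2 beside N6, was left out.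

The forecaster reasoned that the isopropyl group on N6 forced the aryl ring well out of the imidazole plane at the outset, while partial conjugation held it short of a perpendicular arrangement. In the flat form considered, the forecaster placed the smaller side of the ring, C5 with H5, against N6, judging this the less bad orientation as it kept the methoxy group away from the isopropyl group. H5 still had to pass that group, and the best arrangement aimed the methine hydrogen H3 at H5, leaving a tight hydrogen-hydrogen contact. The forecaster judged that the isopropyl group could not swing away, as the far side of N6 was crowded by the fused ring and its bulky lactam substituent, and that C9-C4 and the nearby angles had to splay instead. On the other side, O8 was thought to come up against the lone pair of N1 and add electrostatic repulsion, with regained conjugation paying back only a little. Together these costs led the forecaster to a moderate barrier.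

The calculation then followed the ring through the turn. At the top C2 faces N1 and C5 faces N6. The twist of one ring against the other reads 7° at the top, against about 65° at the outset and about 55° at the finish. For the twist at the start the guess was 62°, about 3° too narrow. At the top the torsion C2-C9-C4-N6 comes to 172°. At the top, where C2 meets N1, O8···N1 is down to 2.56 Å, and at the top, where C5 meets N6, H5···H3 is down to 1.72 Å. The angle C2-C9-C4 reads 120° at the top, against 121° at the outset and 122° at the finish. The potential was fitted to ωB97M-V in def2-TZVPD. C9-C4 moves from 1.48 Å through 1.49 Å at the top to 1.48 Å. The zero is the starting minimum, with gas-phase electronic energy. The turn costs a barrier of 12.9 kcal/mol. The barrier is that of a single starting conformer. End minus start is 0.1 kcal/mol, too little to call one the lower. The guess of 9.0 kcal/mol for the barrier turned out 3.9 kcal/mol too low.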